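What happens in this step, and what does its barrier tell me about the next step of its kind?

Let us take it slowly, beginning with what sits on the reacting atoms in `C[C:1](=[O:5])[CH:3]=[C:7]=[O:10].C1CC[C:2](=[O:8])C1>>C[C:1]1=[CH:3][C:7](=[O:10])[O:8][C:2]2(CCCC2)[O:5]1`. In the open-chain molecule, the carbonyl carbon C1 carries a methyl group and its oxygen O5, and its third neighbour is C3. C3 bears a single hydrogen and is doubly bonded to C7. C7 in turn is doubly bonded to O10, and this stretch from C3 to O10 is the ketene group. The other molecule is cyclopentanone: its carbonyl carbon C2 stands in a five-membered ring of carbons, with a methylene group on either side, and is doubly bonded to O8.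

The step drawn here, read from left to right, is a [4+2] cycloaddition of an alpha-oxoketene with a carbonyl compound to a 1,3-dioxin-4-one.

Now take the bonds one at a time. The oxygen O5 of the open-chain molecule joins the carbonyl carbon of cyclopentanone, and the new bond O5-C2 forms. The oxygen O8 of cyclopentanone joins the ketene carbon, and the new bond C7-O8 forms. Two bonds form in this step, and no bond breaks outright. In the same step, O5-C1 drops to a single bond, C2-O8 drops to a single bond and C3-C7 drops to a single bond, and C1-C3 rises to a double bond.

The product has a new six-membered ring with O5 and O8 in it. C7 bears O10 as its carbonyl oxygen, C1 still bears the methyl group, and C2, now bearing both ring oxygens, is shared with the five-membered ring as a spiro centre.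

The geometries come from B3LYP-D3(BJ)/def2-SVP; the barriers, electronic energies in the gas phase, count from the complex of the two partners. The barriers here count from the complex to which the two molecules first bind: at B3LYP-D3(BJ)/def2-SVP it lies 9.3 kcal/mol below them, and from them the barrier would read -4.2 kcal/mol, a negative number. The depth of the complex is no sharp number here: in a double-zeta basis close partners borrow each other's basis functions, and that lowers both the complex and the transition state by a few kcal/mol against the separated molecules. Between B3LYP-D3(BJ)/def2-SVP and B3LYP-D3(BJ)/def2-TZVP this step's barrier moves by +2.3 kcal/mol: from 5.1 kcal/mol to 7.4 kcal/mol. Over 248 steps of the class, computed alike, that change has a median of +1.7 kcal/mol; its middle eight tenths run from +0.8 kcal/mol to +2.4 kcal/mol: this step lies inside that span. A next step of this class computed alike: its barrier at B3LYP-D3(BJ)/def2-SVP plus the class's median, give or take 0.9 kcal/mol, is what to expect at B3LYP-D3(BJ)/def2-TZVP: it held in eight of ten or more of these steps. On this step itself 5.1 kcal/mol with the median added gives 6.8 kcal/mol, 0.6 kcal/mol from the 7.4 kcal/mol at B3LYP-D3(BJ)/def2-TZVP: within that allowance; with nothing added the two barriers lie 2.3 kcal/mol apart; this step is one of the 248 steps counted.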